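`OC[c:2]1[n:1][n:3][cH:11][n:5][n:6]1.C[C:10]#[CH:4]>>C[C:10]1=[CH:4][C@H:11]2[N:3]=[N:1][C@:2]1(CO)[N:6]=[N:5]2`

`OC[c:2]1[n:1][n:3][cH:11][n:5][n:6]1.[CH:10]#[CH:4]>>OC[C@:2]12[N:1]=[N:3][C@H:11]([N:5]=[N:6]1)[CH:4]=[CH:10]2`

The two reactions shown share their class: either one, taken from left to right as drawn, is a Diels-Alder reaction of an azine with an alkyne.

Same in both: the left-hand side holds a six-membered ring of two carbons and four nitrogens, plus one alkyne. The ring runs C2, N1, N3, C11, N5, N6; C2 carries a hydroxymethyl group and C11 a hydrogen. The alkyne carbons are C10 and C4, and C4 carries a hydrogen in both members. The right-hand side is one bicyclic molecule: C2 and C11 are the bridgeheads, linked by three two-atom bridges, N1-N3, N6-N5 and C4-C10. Two bonds are new there: C2-C10 forms and C11-C4 forms. No pair of bonded atoms comes apart. C2-N1, C2-N6, N3-C11 and N5-C11 each drop to a single bond, N1-N3 and N6-N5 each rise to a double bond, and C10-C4 goes from triple to double. The one changed group stands on C10: a methyl group in the methyl member, a hydrogen in the hydrogen member. C10 is itself an atom whose bonds change, and the group sits directly on it on both sides: on an alkyne carbon on the left-hand side, and on the right-hand side on a double-bonded carbon attached to C2.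

Reactants and products keep the structures optimised at B3LYP-D3(BJ)/def2-SVP, at whichever level their energy is computed; two reaction energies within 1.0 kcal/mol of each other are too close to call; otherwise the more negative one is named as the lower; one definition serves both members: right-hand side less left-hand side, taken between the separate, relaxed molecules of the two sides; the reaction energies compared are electronic ones, for the gas phase.

At B3LYP-D3(BJ)/def2-SVP the reaction energy of the methyl member is -41.5 kcal/mol and that of the hydrogen member -43.0 kcal/mol: a difference of 1.5 kcal/mol, and the hydrogen member lies lower.

Taken at B3LYP-D3(BJ)/def2-TZVP, the reaction energy is -35.5 kcal/mol in the methyl member's case and -38.1 kcal/mol in the hydrogen member's: a difference of 2.6 kcal/mol, and the hydrogen member lies lower.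

Run the hydrogen member's reaction forwards and the methyl member's backwards, on paper: the energy of that exchange is the hydrogen member's reaction energy less the methyl member's.

On going from B3LYP-D3(BJ)/def2-SVP to B3LYP-D3(BJ)/def2-TZVP the reaction energy of the methyl member shifts by +6.0 kcal/mol, the one of the hydrogen member by +4.9 kcal/mol; with its sign, the difference is -1.5 kcal/mol before and -2.6 kcal/mol after the change, 1.1 kcal/mol apart.

For 100 counted pairs from 84 reactions of the class, by size, reaction energies shift by 4.9 kcal/mol in the median and differences change by 0.6 kcal/mol; eight in ten differences change by no more than 1.0 kcal/mol; for the 82 pairs that can be ranked at B3LYP-D3(BJ)/def2-SVP, the ranking at B3LYP-D3(BJ)/def2-TZVP is the same in 77, reversed in none and too close to call in 5; the pairs counted for the class include this pair.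

For one more pair from the class, no correction is applied: the difference at B3LYP-D3(BJ)/def2-SVP is taken over at B3LYP-D3(BJ)/def2-TZVP, and eight times out of ten that misses by 1.0 kcal/mol or less; the lower member stays the lower in 77 of 82 pairs that can be ranked; for a single reaction energy the median shift is 4.9 kcal/mol: at least twice a difference's 0.6 kcal/mol; agreement between the two settings is counted; the accuracy of either level is a separate matter.

This pair: a change of 1.1 kcal/mol in the difference, outside the 1.0 kcal/mol that covers eight pairs in ten; the hydrogen member stays the lower member, at B3LYP-D3(BJ)/def2-SVP and at B3LYP-D3(BJ)/def2-TZVP.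

How often such an estimate holds was counted on some computed cases of the class; for further cases it may hold less often.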